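Bonds to track in `C/[N:5]=[C:8](\c1cc(F)cc(F)c1)[O:1][c:3]1ccccc1>>C[N:5]([C:8](c1cc(F)cc(F)c1)=[O:1])[c:3]1ccccc1`: C3-N5 has to form and C3-O1 has to break. As drawn, from left to right, this step is a Chapman rearrangement.

Start with the reactant. It is a single neutral molecule, an imidate. C8 is the central carbon: it has a double bond to N5, a single bond to O1, and a single bond to an aryl ring. That ring is a phenyl ring carrying two fluorine atoms, both meta to the ring carbon bonded to C8. N5 has two neighbours as drawn, C8 and a methyl group. O1 links C8 to C3. C3 belongs to a plain phenyl ring with no substituents of its own: it has its two ring neighbours, and O1 is its one partner outside the ring.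

The reacting atoms are four, and they make up the chain C3, O1, C8, N5. The two ends of that chain, C3 and N5, are the pair that has to be joined. The phenyl ring of C3 stays whole on both sides of the arrow, and what differs is its partner: O1 on the left, N5 on the right. Two further bonds inside the chain change their order in the same step: O1-C8 rises to a double bond and C8-N5 drops to a single bond. The methyl group, the two fluorine atoms and the bond from C8 to the fluorinated ring stand as drawn on both sides.

What is new in the product is an amide: O1 is now a carbonyl oxygen on C8, C3 now bears N5, and N5 now bears three carbon substituents, namely C8, C3 and the methyl group.

Counted from the reactant at its lowest located minimum; in this class one molecule passes through the saddle point; all at B3LYP-D3(BJ)/def2-SVP in the gas phase, the geometries and harmonic frequencies too. Added here is the change in zero-point energy, the energy that a molecule's vibrations keep even at absolute zero. This reaction's barrier: 40.3 kcal/mol in electronic energy, 38.7 kcal/mol with zero-point energy; the correction is -1.6 kcal/mol. 127 reactions counted for the class: a median correction of -1.7 kcal/mol, four in five between -1.9 kcal/mol and -1.4 kcal/mol. For a further reaction of the class: its electronic barrier less 1.7 kcal/mol, margin 0.3 kcal/mol: enough in at least four of five counted reactions. Here: 40.3 kcal/mol less 1.7 kcal/mol leaves 38.6 kcal/mol, against 38.7 kcal/mol computed: 0.1 kcal/mol apart, inside the margin.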